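The diene `COC/[CH:5]=[CH:2]/[CH:6]=[CH:7]/C` carries a methoxymethyl group on its end carbon C5 and a methyl group on its other end carbon C7. The aldehyde `FC[CH:1]=[O:4]` carries a fluoromethyl group on C1, the carbon of its double bond to O4.

What do these two molecules make? As drawn, the step is `COC/[CH:5]=[CH:2]/[CH:6]=[CH:7]/C.FC[CH:1]=[O:4]>>COC[C@@H:5]1[CH:2]=[CH:6][C@H:7](C)[O:4][C@H:1]1CF`. Two bonds form, C5-C1 and C7-O4, and a six-membered ring closes. In that ring C2-C6 rises to a double bond, while C5-C2, C6-C7 and C1-O4 each drop to a single bond. As drawn, from left to right, this step is a hetero-Diels-Alder reaction of a diene with a heterodienophile.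

How high should the barrier be? The forecaster judged the carbonyl a poor partner for a diene, with a strong pi bond and a hard oxygen. The fluoromethyl group should help slightly by lowering the pi-star orbital of the carbonyl. The forecaster thought the diene only weakly donating, since neither of its groups should raise its orbital much. Substituents on both diene ends were expected to add a cost at the forming bonds.

And how much energy should the step release? The forecaster reasoned that two pi bonds are traded for two sigma bonds, one of them a strong carbon-oxygen bond. Giving up a carbonyl pi bond should pay less than giving up an alkene pi bond. The substituents on the new ring were expected to temper the release further.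

Now the calculation. Unless something else is named, an energy here is an electronic energy at ωB97M-V/def2-TZVP on geometries from B3LYP-D3(BJ)/def2-SVP in the gas phase and a barrier is counted from the separated molecules. The path computed for this step runs through the exo saddle point, though the endo one is lower in energy. The saddle point stands at a 22.8 kcal/mol barrier above the separated molecules, in electronic energy at ωB97M-V/def2-TZVP//B3LYP-D3(BJ)/def2-SVP in the gas phase. The blind forecast of 28.0 kcal/mol for the barrier in electronic energy above the separated molecules at ωB97M-V/def2-TZVP//B3LYP-D3(BJ)/def2-SVP in the gas phase lies 5.2 kcal/mol over the calculated value.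

From where is that climb counted? The same saddle point also carries a 24.4 kcal/mol barrier above the complex of the two partners, in electronic energy at ωB97M-V/def2-TZVP//B3LYP-D3(BJ)/def2-SVP in the gas phase. Counted from the complex of the two partners the barrier in electronic energy at B3LYP-D3(BJ)/def2-SVP in the gas phase is 3.9 kcal/mol higher than counted from the separated molecules. One caution: in a basis of this size each partner borrows the other's basis functions once the two are close, which lowers the complex and the transition state by a few kcal/mol against the separated molecules (basis-set superposition).

What do other methods make of the same structures? With the saddle point and the minima on both sides kept as optimised at B3LYP-D3(BJ)/def2-SVP, the barrier in electronic energy above the separated molecules in the gas phase comes to 16.2 kcal/mol at B3LYP-D3(BJ)/def2-SVP, 21.0 kcal/mol at B3LYP-D3(BJ)/def2-TZVP, 21.3 kcal/mol at M06-2X/6-311+G(d,p), 24.6 kcal/mol at ωB97X-D/def2-TZVP and 22.8 kcal/mol at ωB97M-V/def2-TZVP. Each of these can be set against the level of the geometry. In the first case, going from B3LYP-D3(BJ)/def2-SVP to B3LYP-D3(BJ)/def2-TZVP//B3LYP-D3(BJ)/def2-SVP, in electronic energy in the gas phase, raises the barrier, counted from the separated molecules, by 4.8 kcal/mol. In the second, going from B3LYP-D3(BJ)/def2-SVP to M06-2X/6-311+G(d,p)//B3LYP-D3(BJ)/def2-SVP, in electronic energy in the gas phase, raises the barrier, counted from the separated molecules, by 5.1 kcal/mol. In the third, going from B3LYP-D3(BJ)/def2-SVP to ωB97X-D/def2-TZVP//B3LYP-D3(BJ)/def2-SVP, in electronic energy in the gas phase, raises the barrier, counted from the separated molecules, by 8.4 kcal/mol.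

Where does the step lead? The path has a reaction energy that comes to -20.3 kcal/mol between the minima at the two ends of the path, in electronic energy at ωB97M-V/def2-TZVP//B3LYP-D3(BJ)/def2-SVP in the gas phase. The same two minima have a reaction energy that comes to -17.5 kcal/mol between the minima at the two ends of the path, in electronic energy at B3LYP-D3(BJ)/def2-SVP in the gas phase. The two sides have a reaction energy that comes to -30.1 kcal/mol between the separate, relaxed molecules of the two sides, in electronic energy at ωB97M-V/def2-TZVP//B3LYP-D3(BJ)/def2-SVP in the gas phase. The blind forecast of -20.0 kcal/mol for the reaction energy in electronic energy between the separate, relaxed molecules of the two sides at ωB97M-V/def2-TZVP//B3LYP-D3(BJ)/def2-SVP in the gas phase lies 10.1 kcal/mol over the calculated value.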